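Look at the step as drawn: `COC(=O)[C:7](C#N)=[N+:8]=[N-:2].CN(C)C(=O)[C:5]#[N:3]>>COC(=O)[C@:7]1(C#N)[N:8]=[N:2][N:3]=[C:5]1C(=O)N(C)C`. What sits on the reacting atoms? C7 carries a methyl ester group and a cyano group, and it is joined to the diazo unit through N8, with N2 as the terminal nitrogen. C5 carries a dimethylamide group and is joined to N3, and that link is drawn triple on the left and double on the right. Partner A is `COC(=O)[C:7](C#N)=[N+:8]=[N-:2]`, which bears N2, C7 and N8, and partner B is `CN(C)C(=O)[C:5]#[N:3]`, which bears N3 and C5. The step drawn here, read from left to right, is a 1,3-dipolar cycloaddition of a diazo compound to a nitrile.

What has to happen? Two bonds form, C7-C5 and N2-N3. C7-N8 drops to a single bond. The product holds a five-membered ring of C7, N8, N2, N3 and C5, and C7 keeps its ester and cyano groups. So you have three questions to carry forward. How far has each new bond come at the transition state? Which partner hands electrons over? What does the climb cost?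

Take the geometry. The optimised transition state has C7-C5 at 1.94 Å and N2-N3 at 2.08 Å at the transition state. The product end of the path has a C7-C5 distance of 1.52 Å at the product end of the path and an N2-N3 distance of 1.46 Å.

Now for the bonding, where you need one convention: the bond orders are of Wiberg's kind, in the IAO basis and the charges are IAO charges, at B3LYP-D3(BJ)/def2-SVP. How far has each bond travelled? C7-C5 has covered 49% of the way to its product bond order at the transition state, and N2-N3 has covered 38% of the way to its product bond order. The bond order of C7-C5 at the transition state, 0.47, is larger than that of N2-N3, 0.39. And where between the two ends does this point lie? The two forming bonds have made 44% of their change in bond order on average at the transition state, and the transition state is central. Is there a stop along the way? The path runs in one stage.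

Which way do the electrons go? Set the frontier orbitals side by side: the gap from the HOMO of partner B to the LUMO of partner A at B3LYP-D3(BJ)/def2-SVP, 4.5 eV, is smaller than the gap from the HOMO of partner A to the LUMO of partner B at B3LYP-D3(BJ)/def2-SVP, 6.0 eV. Then check the atoms. In partner A, C7 carries -0.16 e on C7 at the reactant end of the path and -0.04 e on C7 at the transition state. In partner B, N3 carries -0.20 e on N3 at the reactant end of the path and -0.25 e on N3 at the transition state.

How high is the barrier? The level is PBE0-D3(BJ)/def2-TZVP//B3LYP-D3(BJ)/def2-SVP in the gas phase and the energies are given in electronic energy, unless something else is named; a barrier is counted from the separated molecules. The calculation gives a barrier in electronic energy above the separated molecules at PBE0-D3(BJ)/def2-TZVP//B3LYP-D3(BJ)/def2-SVP in the gas phase that comes to 22.6 kcal/mol.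

What does it cost to bend each partner into shape? The 33.5 kcal/mol of electronic energy to distort partner A, the 12.4 kcal/mol of electronic energy to distort partner B and the electronic interaction energy of -25.8 kcal/mol between them add up to the barrier of 20.1 kcal/mol in electronic energy above the separated molecules at B3LYP-D3(BJ)/def2-SVP in the gas phase.

And where does the step end? It ends with a -2.2 kcal/mol reaction energy in electronic energy between the separate, relaxed molecules of the two sides at PBE0-D3(BJ)/def2-TZVP//B3LYP-D3(BJ)/def2-SVP in the gas phase.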